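At the sight of `c1cc([C:6]([CH:2]=[C:3]=[O:5])=[O:1])ccn1.C[C:7]#[CH:4]>>C[c:7]1[o:1][c:6](-c2ccncc2)[cH:2][c:3](=[O:5])[cH:4]1`, the forecaster thought of a ring closing with no follow-up needed.

As drawn, from left to right, this step is a [4+2] cycloaddition of an alpha-oxoketene with an alkyne to a 4H-pyran-4-one.

Partner A is `[O:5]=[C:3]=[CH:2][C:6](=[O:1])c1ccncc1`, which bears O1, C2, C3, O5 and C6, and partner B is `[CH:4]#[C:7]C`, which bears C4 and C7. In partner A, C6 carries the pyridine ring and the ketone oxygen O1, and C6 is joined to the ketene chain of C2, C3 and O5. In partner B, C4 is the terminal alkyne carbon and C7 bears the methyl group. Two bonds must form, O1-C7 and C3-C4, and the new ring holds O1, C6, C2, C3, C4 and C7. O5 stays outside that ring as a carbonyl oxygen.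

Which of the two contacts should be the shorter at the saddle point? The forecaster reasoned that C3 would be the electrophilic center of partner A, sharpened by O5 and by the pyridyl ketone. It reasoned that the methyl group on C7 would push density toward C4 and make C4 the nucleophilic end of partner B. The forecaster expected C3-C4 to be much further along. O1-C7 should be noticeably longer and should close only as C7 turned cationic.

How high should the pass be? The forecaster argued that an alkyne would be a poorer partner than an alkene. It reasoned that the ketene would have to bend out of linearity. The pyridyl ketone should help, but the forecaster expected those two costs to outweigh that help.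

What should the transition state look like? The forecaster judged that the bending of both partners would be partly developed at that point. It concluded that the transition state should be central.

How long are the two forming contacts in the calculation? The optimised saddle point has a C3-C4 distance of 1.97 Å at the transition state. The forecast of 2.20 Å for C3-C4 was 0.23 Å too long. The oxygen end of the ring comes with an O1-C7 distance of 2.36 Å. The forecast of 2.60 Å for O1-C7 was 0.24 Å too long.

By bond order is meant the Wiberg bond order in the IAO basis, by charge the IAO charge, at B3LYP-D3(BJ)/def2-SVP. How far have the two new bonds come? The saddle point holds C3-C4 with a bond order of 0.40 at the transition state and O1-C7 with a bond order of 0.11. C3-C4 stands at 37% of its change in bond order, and O1-C7 stands at 10% of its change in bond order. On average the two forming bonds stand at 24% of their change in bond order. The blind forecast that the transition state would be central does not hold: the saddle point is early.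

What has happened inside the partners by then? Partner A shows O1-C6 with a bond order of 1.60 at the transition state, C6-C2 with a bond order of 1.22 and C2-C3 with a bond order of 1.42. Partner B shows C7-C4 with a bond order of 2.44.

Which way does charge pass between the two molecules? The gap from the HOMO of partner B to the LUMO of partner A at B3LYP-D3(BJ)/def2-SVP, 5.0 eV, is smaller than the gap from the HOMO of partner A to the LUMO of partner B at B3LYP-D3(BJ)/def2-SVP, 8.5 eV. Partner A has taken up 0.24 e of charge at the transition state, and partner B has given up 0.24 e of charge at the transition state.

What does the step release, and what does the saddle point cost? Energies are given in electronic energy with zero-point energy at PBE0-D3(BJ)/def2-TZVP//B3LYP-D3(BJ)/def2-SVP in the gas phase, unless something else is named, and a barrier is counted from the separated molecules. Between the two sides of the step stands a -60.5 kcal/mol reaction energy in electronic energy with zero-point energy between the separate, relaxed molecules of the two sides at PBE0-D3(BJ)/def2-TZVP//B3LYP-D3(BJ)/def2-SVP in the gas phase. The saddle point can be split into what each partner pays and what the pair regains. The 19.4 kcal/mol of electronic energy to distort partner A, the 8.9 kcal/mol of electronic energy to distort partner B and the electronic interaction energy of -16.7 kcal/mol between them add up to the barrier of 11.6 kcal/mol in electronic energy above the separated molecules at B3LYP-D3(BJ)/def2-SVP in the gas phase. The electronic distortion energy of partner B at B3LYP-D3(BJ)/def2-SVP in the gas phase, 8.9 kcal/mol, is smaller than that of partner A, 19.4 kcal/mol.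

What do continuum surroundings do to the count? Going from the gas phase to a conductor-like polarizable continuum model of acetonitrile at B3LYP-D3(BJ)/def2-SVP, in electronic energy, raises the barrier, counted from the separated molecules, by 2.3 kcal/mol. Going from the gas phase to a conductor-like polarizable continuum model of toluene at B3LYP-D3(BJ)/def2-SVP, in electronic energy, raises the barrier, counted from the separated molecules, by 1.2 kcal/mol.

The remaining question is the height of the barrier itself. Keeping the structures of the saddle point and of the minima on both sides as B3LYP-D3(BJ)/def2-SVP gave them, the barrier in electronic energy with zero-point energy above the separated molecules in the gas phase is 12.5 kcal/mol at B3LYP-D3(BJ)/def2-SVP, 16.9 kcal/mol at M06-2X/6-31G(d), 19.6 kcal/mol at ωB97X-D/6-311+G(d,p), 20.6 kcal/mol at ωB97X-D/def2-TZVP and 14.2 kcal/mol at PBE0-D3(BJ)/def2-TZVP. The blind forecast of 22.0 kcal/mol for the barrier in electronic energy with zero-point energy above the separated molecules at PBE0-D3(BJ)/def2-TZVP//B3LYP-D3(BJ)/def2-SVP in the gas phase was 7.8 kcal/mol too high. For steps of this kind the more reliable ωB97M-V/def2-TZVP puts the reaction energy about 7 kcal/mol higher than PBE0-D3(BJ)/def2-TZVP does, which would make it about -54 kcal/mol with zero-point energy for this step.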